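`FC(F)[C:10]1=[CH:7][C:6](=[O:2])[C:1](=[O:4])[O:9]1>>FC(F)[C:10]([CH:7]=[C:6]=[O:2])=[O:9].[C-:1]#[O+:4]`

`Fc1cc(F)cc([C:10]2=[CH:7][C:6](=[O:2])[C:1](=[O:4])[O:9]2)c1>>Fc1cc(F)cc([C:10]([CH:7]=[C:6]=[O:2])=[O:9])c1.[C-:1]#[O+:4]`

The pair shown is made of two reactions of a single class: from left to right as drawn, a loss of carbon monoxide from a furan-2,3-dione to an alpha-oxoketene each time.

The difluoromethyl member and the 3,5-difluorophenyl member share one labelled core, drawn alike in each. On the left-hand side of each stands a single molecule: a five-membered ring of C1, C6, C7, C10 and O9, with a double bond between C7 and C10, and with O2 on C6 and O4 on C1 as carbonyl oxygens. On the right-hand side of each stand two molecules. One is an open chain: O9 is the ketone oxygen on C10, C10 is bonded to C7, and C7, C6 and O2 form the ketene end. The other is carbon monoxide, made of C1 and O4, drawn with a negative charge on C1 and a positive one on O4.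

Two bonds are gone on the right: O9-C1 and C1-C6. The ring is gone with them. O9-C10 rises to a double bond, C6-C7 rises to a double bond, and C1-O4 rises to a triple bond. C7-C10 drops to a single bond.

The one changed group is the one on C10. In the difluoromethyl member it is a carbon bearing two fluorines and one hydrogen, bonded directly to C10. In the 3,5-difluorophenyl member it is a benzene ring bonded to C10 through one ring carbon, with a fluorine on each of the two meta carbons. On the left-hand side this group stands on C10 as a ring atom; on the right-hand side it stands on C10 as the ketone carbon between O9 and C7. Either way it is on an atom whose bonds change. The two broken bonds are further off: O9-C1 starts at the neighbour O9, and C1-C6 lies beyond that.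

A difference of 1.0 kcal/mol or less is too close to call; above that, the lower reaction energy is the more negative or less positive one; the same structures, optimised at B3LYP-D3(BJ)/def2-SVP, are used for both kinds of energy, and the harmonic frequencies come from that level; either member's reaction energy is a difference between the separate, relaxed molecules of the two sides: right-hand side less left-hand side; the reaction energies compared come from the single level B3LYP-D3(BJ)/def2-SVP, for the gas phase; the zero-point-corrected energy of a molecule is its electronic energy together with what its harmonic vibrations hold at absolute zero.

The difluoromethyl member's reaction energy in electronic energy amounts to 16.5 kcal/mol, the 3,5-difluorophenyl member's to 21.3 kcal/mol: the difluoromethyl member is lower in reaction energy by 4.8 kcal/mol.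

In the zero-point-corrected energy the difluoromethyl member shows a reaction energy of 12.1 kcal/mol, the 3,5-difluorophenyl member one of 17.0 kcal/mol, so that the difluoromethyl member lies 4.9 kcal/mol lower.

The difference, the 3,5-difluorophenyl member's reaction energy less the difluoromethyl member's, is what a formal exchange would cost or give: the 3,5-difluorophenyl member's reaction forwards together with the difluoromethyl member's backwards.

From electronic energy to the zero-point-corrected energy, -4.4 kcal/mol is the shift of the difluoromethyl member's reaction energy and -4.3 kcal/mol that of the 3,5-difluorophenyl member's; that takes the difference from +4.8 kcal/mol to +4.9 kcal/mol: a change of 0.1 kcal/mol.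

From 235 reactions of this class 341 pairs were formed and counted: the median sizes are 4.3 kcal/mol for the shift of a reaction energy and 0.1 kcal/mol for the change of a difference; in eight pairs out of ten the change stays at 0.2 kcal/mol or less; for the 196 pairs that can be ranked in electronic energy, the ranking in the zero-point-corrected energy is the same in 193, reversed in none and too close to call in 3; this pair was itself counted.

For one more pair from the class, the difference in the zero-point-corrected energy can be put equal to the one in electronic energy, a rule that is off by 0.2 kcal/mol or less eight times out of ten; of the 196 ranked pairs the ranking survives in 193; one reaction energy alone shifts by 4.3 kcal/mol in the median, at least double the 0.1 kcal/mol of a difference; what is measured is the change of the kind of energy, not the error of the harmonic treatment.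

Carried over unchanged, this pair's difference would be off by 0.1 kcal/mol, within the 0.2 kcal/mol allowed; the difluoromethyl member stays the lower member, in electronic energy and in the zero-point-corrected energy.

How often such an estimate holds was counted on some computed cases of the class; for further cases it may hold less often.

On the same geometries the more reliable ωB97M-V/def2-TZVP gives electronic reaction energies of +9.9 kcal/mol for the difluoromethyl member and +13.2 kcal/mol for the 3,5-difluorophenyl member.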